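Notes to self, starting from the drawing: `C/[CH:5]=[CH:6]/[CH:2]=[CH:3]/C.COC(=O)OC[CH:7]=[O:4]>>COC(=O)OC[C@@H:7]1[C@@H:5](C)[CH:6]=[CH:2][C@@H:3](C)[O:4]1`. In the chain C5, C6, C2, C3 each end carries a methyl group, one on C5 and one on C3, while C6 and C2 carry only hydrogen. As drawn, the chain has two double bonds, C5-C6 and C2-C3, joined through the single bond C6-C2. The other molecule is an aldehyde. C7 bears one hydrogen, the double bond to O4, and a methylene group, and that methylene holds the oxygen of a carbonate group whose far end is a methyl group. So the carbonate stands one atom away from C7, not on it.

Now compare the two sides. C5-C7 forms and C3-O4 forms, so a ring closes through C7, C5, C6, C2, C3 and O4, six atoms as drawn. In that ring C7-O4 drops to a single bond, C5-C6 and C2-C3 each drop to a single bond, and C6-C2 rises to a double bond. As drawn, from left to right, this step is a hetero-Diels-Alder reaction of a diene with a heterodienophile. The transition state is exo, and the reacting atoms form a ring of six atoms there.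

How high is this saddle point? And once that is answered, how far does the quoted number move with the method used on the same geometries, and with the medium?

The convention comes next: energies are given in electronic energy at ωB97M-V/def2-TZVP//B3LYP-D3(BJ)/def2-SVP in the gas phase and a barrier is counted from the separated molecules, unless something else is named. On that footing the step has a 21.9 kcal/mol barrier in electronic energy above the separated molecules at ωB97M-V/def2-TZVP//B3LYP-D3(BJ)/def2-SVP in the gas phase.

Now the same structures under other methods: on the geometries optimised at B3LYP-D3(BJ)/def2-SVP, the saddle point's and those of the minima on both sides, the barrier in electronic energy above the separated molecules in the gas phase comes to 15.3 kcal/mol at B3LYP-D3(BJ)/def2-SVP, 15.0 kcal/mol at B3LYP-D3(BJ)/6-31G(d), 20.3 kcal/mol at M06-2X/6-311+G(d,p), 13.9 kcal/mol at PBE0-D3(BJ)/def2-SVP and 21.9 kcal/mol at ωB97M-V/def2-TZVP. Each can be held against the level of the geometry itself. For the first pairing, in electronic energy in the gas phase, the change from B3LYP-D3(BJ)/def2-SVP to B3LYP-D3(BJ)/6-31G(d)//B3LYP-D3(BJ)/def2-SVP moves the barrier, counted from the separated molecules, by 0.3 kcal/mol: the two values count as about the same. For the second pairing, in electronic energy in the gas phase, the change from B3LYP-D3(BJ)/def2-SVP to M06-2X/6-311+G(d,p)//B3LYP-D3(BJ)/def2-SVP raises the barrier, counted from the separated molecules, by 5.0 kcal/mol. And for the third pairing, in electronic energy in the gas phase, the change from B3LYP-D3(BJ)/def2-SVP to PBE0-D3(BJ)/def2-SVP//B3LYP-D3(BJ)/def2-SVP lowers the barrier, counted from the separated molecules, by 1.4 kcal/mol.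

Last comes the medium, treated through continuum models. One solvent, two models: going from the gas phase to a conductor-like polarizable continuum model of acetonitrile at B3LYP-D3(BJ)/def2-SVP, in electronic energy, raises the barrier, counted from the separated molecules, by 2.0 kcal/mol, and going from the gas phase to the SMD (solvation model based on density) continuum model of acetonitrile at B3LYP-D3(BJ)/def2-SVP, in electronic energy, raises the barrier, counted from the separated molecules, by 2.8 kcal/mol. The other solvent, again with two models: going from the gas phase to a conductor-like polarizable continuum model of toluene at B3LYP-D3(BJ)/def2-SVP, in electronic energy, raises the barrier, counted from the separated molecules, by 1.1 kcal/mol, and going from the gas phase to the SMD (solvation model based on density) continuum model of toluene at B3LYP-D3(BJ)/def2-SVP, in electronic energy, raises the barrier, counted from the separated molecules, by 2.2 kcal/mol.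

Where does the path lead? The path shows a reaction energy of -17.5 kcal/mol in electronic energy between the minima at the two ends of the path at B3LYP-D3(BJ)/def2-SVP in the gas phase. The step has a reaction energy of -20.9 kcal/mol in electronic energy between the minima at the two ends of the path at ωB97M-V/def2-TZVP//B3LYP-D3(BJ)/def2-SVP in the gas phase.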